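`O=[S:5]1(=O)[CH2:7][CH:1]=[CH:2][C@H:3]1c1ccccc1F>>O=[S:5]=O.Fc1ccccc1/[CH:3]=[CH:2]\[CH:1]=[CH2:7]`

`O=[S:5]1(=O)[CH2:7][CH:1]=[CH:2][C@@H:3]1c1cccc(F)c1>>O=[S:5]=O.Fc1cccc(/[CH:3]=[CH:2]\[CH:1]=[CH2:7])c1`

The two reactions drawn here belong to one class: read from left to right, each is a cheletropic loss of sulfur dioxide from a 3-sulfolene to a diene.

The one change between the two structures is the place of the fluorine on the aryl group at C3. In the 2-fluorophenyl member it sits on the ring carbon right next to the carbon bonded to C3; in the 3-fluorophenyl member one ring carbon stands between those two. Each reactant holds a five-membered ring of S5, C7, C1, C2 and C3, with two oxygens on S5, a double bond between C1 and C2, a methylene at C7, and one hydrogen plus the aryl group on C3. In both reactions C7-S5 breaks and C3-S5 breaks. No new connection between atoms appears in either drawing. Along the carbon chain, C7-C1 rises to a double bond, C2-C3 rises to a double bond, and C1-C2 drops to a single bond. The changed group sits on C3, an atom that gives up its bond to S5, with the fluorine itself further off on the aryl ring. S5 leaves with its two oxygens as sulfur dioxide. C7, C1, C2 and C3 remain as an open-chain diene, with a terminal methylene at C7 and the fluorinated aryl group on C3.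

A gap is called only where it is larger than 1.0 kcal/mol; a barrier means, for both members, the height above the reactant at its lowest located minimum; electronic energy and the gas phase apply to every barrier here; the energies at both levels rest on the geometries optimised at B3LYP-D3(BJ)/def2-SVP.

At M06-2X/def2-TZVP the barrier is 30.7 kcal/mol for the 2-fluorophenyl member and 31.9 kcal/mol for the 3-fluorophenyl member, a gap of 1.2 kcal/mol with the 2-fluorophenyl member as the lower.

At ωB97M-V/def2-TZVP one finds a barrier of 33.5 kcal/mol for the 2-fluorophenyl member and of 34.7 kcal/mol for the 3-fluorophenyl member, a gap of 1.2 kcal/mol with the 2-fluorophenyl member as the lower.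

Set against M06-2X/def2-TZVP, ωB97M-V/def2-TZVP moves the 2-fluorophenyl member's barrier by +2.8 kcal/mol and the 3-fluorophenyl member's by +2.8 kcal/mol; the gap, the 3-fluorophenyl member's barrier less the 2-fluorophenyl member's, stays at +1.2 kcal/mol: unchanged to the tenth.

Across 397 counted pairs of 293 reactions in this class, barriers move by 2.1 kcal/mol in the median, gaps by 0.2 kcal/mol, each taken without its sign; in eight of ten pairs the gap moves by 0.4 kcal/mol at most; where the gap is called at M06-2X/def2-TZVP, in 240 pairs, the order holds at ωB97M-V/def2-TZVP in 227, turns in none and is too close to call in 13; the count takes in this pair too.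

Should a further pair of this class come up, carry the gap over from M06-2X/def2-TZVP to ωB97M-V/def2-TZVP unchanged and allow 0.4 kcal/mol, which covers eight cases of ten; against a gap's 0.2 kcal/mol, a barrier's own median move is 2.1 kcal/mol: twice as much or more; how true either level is lies outside these numbers.

The gap of this pair moves by 0.0 kcal/mol, which lies within the 0.4 kcal/mol that covers eight cases of ten; the pair's order holds: the 2-fluorophenyl member has the lower barrier at M06-2X/def2-TZVP and at ωB97M-V/def2-TZVP.

How often such an estimate holds was counted on some computed cases of the class; for further cases it may hold less often.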